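Which bonds have to be made and broken in `Brc1ccc(C[S@@H+:1][SiH2-:7])cc1>>Brc1ccc(C[S:1][SiH3:7])cc1`? Si7-H1 is the new bond, and S1-H1 is lost.

The step drawn here, read from left to right, is a shift of a hydrogen from sulfur to silicon in the Lewis adduct of a silylene with a single thiol molecule, the second half of the insertion into the S-H bond, computed in the gas phase.

What stands on the left? The reactant is a single molecule with two formal charges, a positive one on S1 and a negative one on Si7. S1 has three partners: H1, Si7 and a methylene carbon. That methylene group is attached to a benzene ring, and a bromine atom stands para to it on the ring. Si7 also has three partners: S1 and two hydrogens.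

What stands on the right? The product is a neutral sulfide, with no formal charge on any atom. S1 has two partners, Si7 and the methylene carbon. Si7 has four: S1, the former H1 and the two hydrogens that it carries in the reactant, and these three hydrogens make it a silyl group on sulfur.

Where does H1 go? H1 passes from S1 to Si7, the atom directly bonded to S1 in the drawing.

A reaction energy is the difference between the reactant and the product, each at its lowest located minimum; the energies are electronic, in the gas phase; the two levels differ in how the energy is computed, not in the structures: the geometries are those of B3LYP-D3(BJ)/def2-SVP. From B3LYP-D3(BJ)/def2-SVP to ωB97M-V/def2-TZVP this step's reaction energy goes from -43.9 kcal/mol to -45.9 kcal/mol: a shift of -2.0 kcal/mol. In this class, with 141 steps counted, shifts run from -2.5 kcal/mol to -0.9 kcal/mol in eight cases of ten, with a median of -1.7 kcal/mol; this step is among those counted and lies inside that span. On a further step of the class, the class's rule gives that step's reaction energy at ωB97M-V/def2-TZVP as the one at B3LYP-D3(BJ)/def2-SVP less 1.7 kcal/mol; 0.8 kcal/mol is the margin, as far as that span reaches from the median; it is the shift's spread that the margin measures: how near either level comes to the true value is another matter. This step by the rule: -43.9 kcal/mol less 1.7 kcal/mol comes to -45.6 kcal/mol; the value computed at ωB97M-V/def2-TZVP is -45.9 kcal/mol; the difference, 0.3 kcal/mol, is inside the margin; if the 1.7 kcal/mol is left out, the gap comes to 2.0 kcal/mol.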